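Question: which bonds change in the step `CC(=O)[C@@]1(C)C[C@H:6]2[N:4]=[N:8][C@@H:2]1[CH:5]=[N:3]2>>CC(=O)[C@@]1(C)C[CH:6]=[N:3][CH:5]=[CH:2]1.[N:8]#[N:4]`, and what barrier does it carry? In the reactant, C2 and C6 are bridgeheads, and each bears one hydrogen. Three bridges of two atoms join them. One is N8 and N4, linked by a double bond, with N8 on C2 and N4 on C6. The second is C5 and N3, also linked by a double bond, with C5 on C2 and N3 on C6. The third is saturated: a methylene group stands on C6 and a quaternary carbon on C2, and that carbon carries a methyl group and an acetyl group. The step drawn here, read from left to right, is a retro-Diels-Alder loss of dinitrogen from the bicyclic adduct of an azine and an alkene. C2-N8 and N4-C6 break, and the nitrogen bridge leaves as dinitrogen, `[N:8]#[N:4]`, in which N8-N4 rises to a triple bond. In the ring left behind, C2-C5 rises to a double bond, C6-N3 rises to a double bond and N3-C5 drops to a single bond. This gives `CC(=O)[C@]1(C)[CH:2]=[CH:5][N:3]=[CH:6]C1`, a six-membered ring with N3 as its one nitrogen, in which C2 and C6 are each doubly bonded carbons bearing one hydrogen. Electronic energies in the gas phase, barriers from the reactant at its lowest located minimum; both levels on geometries from B3LYP-D3(BJ)/def2-SVP. From M06-2X/def2-TZVP to ωB97M-V/def2-TZVP this step's barrier goes from 9.6 kcal/mol to 11.0 kcal/mol: by +1.4 kcal/mol. The class's own record, 376 steps computed alike: a median move of +1.3 kcal/mol, eight of ten from +1.2 kcal/mol to +1.5 kcal/mol: this step lies inside that span. For a next step of this class computed alike, add the class's median to its barrier at M06-2X/def2-TZVP and allow 0.2 kcal/mol either way for the barrier at ωB97M-V/def2-TZVP: in the class itself that held for eight of ten or more of the steps. Left as it stands, this step's 9.6 kcal/mol at M06-2X/def2-TZVP lies 1.4 kcal/mol from its barrier at ωB97M-V/def2-TZVP; the class's median added gives a sum of 10.9 kcal/mol, 0.1 kcal/mol away: within the allowance. The 376 steps counted include this step.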